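The forecaster thought at once of a hydrogen shift tied to a carbon-carbon cleavage. The reactant is `CC(CCN)N(C)C`, with labels `CC(N(C)C)[CH2:6][CH2:5][NH2:3]`. As drawn, C5 carries H5 and the amino nitrogen N3, and it is bonded to the methylene carbon C6. On the product side stand two molecules: `[NH2+:3]=[CH-:5]`, which keeps C5 and N3, and the saturated amine `CC(N(C)C)[CH3:6]`, in which the former H5 sits on C6. Between the two pictures C6-H5 forms, while C5-H5 breaks and C6-C5 breaks. The three reacting atoms C5, C6 and H5 make up a ring of three atoms at the saddle point.

The forecaster reasoned that the products should be costly, since a carbon-carbon bond is given up and a divalent carbon is made. It thought that the lone pair on N3 would feed into the empty orbital on C5 and soften that cost. The forecaster argued that the same donation should make the small fragment slow to insert back into an unactivated bond to hydrogen, so the way back was expected to have a real barrier of its own. The forward barrier was guessed by stacking that return barrier upon the expected reaction energy. The forecaster assumed that the dimethylamino group would hardly matter for the electronics.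

On geometry, the forecaster reasoned that so costly a step should have a transition state that looks like the products. C6-C5 was expected to be largely broken, stretched beyond a single bond but still inside the three-centre contact. H5 was expected to be mostly handed over to C6. The forecaster thought that H5 would remain noticeably shared with C5, so C6-H5 should be somewhat stretched compared with a normal bond. The forecaster concluded that the transition state would be late.

The saddle point and the energies are the RGD1 data set's: electronic energies at B3LYP-D3/TZVP in the gas phase, each side as the set optimised it, each molecule on its own. The set assigned the saddle point to this reaction with a trained classifier and reports no path followed from it at a DFT level. Bond orders (Wiberg, IAO basis) and IAO charges are ours, at B3LYP-D3(BJ)/def2-SVP on the set's geometries.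

The geometry comes before the energies. The optimised saddle point has C6-C5 at 2.35 Å at the transition state, and the forecast of 2.20 Å for C6-C5 came out 0.15 Å too short, which counts as a hit. The bond order there gives a second view of the same contact, C6-C5 with a bond order of 0.52. Next is the hydrogen. The calculation places C6-H5 at 1.50 Å. The forecast of 1.25 Å for C6-H5 came out 0.25 Å too short. On the two contacts of H5: C6-H5 at the transition state, 1.50 Å, is longer than C5-H5, 1.19 Å. In bond orders the hydrogen shows C6-H5 with a bond order of 0.28 at the transition state and C5-H5 with a bond order of 0.67. The neighbouring bond to nitrogen appears as C5-N3 with a bond order of 1.37.

How far has each bond come between the reactant picture and the product picture? For the carbon-carbon bond, C6-C5 stands at 48% of its change in bond order at the transition state. For the hydrogen, C6-H5 stands at 29% of its change in bond order, and C5-H5 stands at 30% of its change in bond order. Set against the carbon-carbon bond, at the transition state, C6-H5 is less advanced than C6-C5, and at the transition state, C5-H5 is less advanced than C6-C5. Over the whole set, the three forming and breaking bonds have made 35% of their change in bond order on average at the transition state. The spread among them is expressed as a synchronicity of 0.82 at the transition state. As to the look of the saddle point, the blind forecast that the transition state would be late does not hold: the saddle point is early.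

Now the energies. The two products come with a reaction energy of 55.0 kcal/mol. The back reaction shows a reverse barrier of 22.9 kcal/mol above the separate products. In the forward direction the computed result is a 77.8 kcal/mol barrier above the reactant; the blind forecast of 103.0 kcal/mol for the barrier came out 25.2 kcal/mol too high.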